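Start with what sits on the reacting atoms. In `c1ccc([C:7]#[N+:6][S-:8])cc1` a chain of three atoms runs off a phenyl ring. The ring is bonded directly to C7, N6 stands in the middle with the formal positive charge, and S8 at the far end carries the formal negative charge. The two ends of that chain are plainly different: one is a carbon with an aryl group on it, the other a lone sulfur with nothing else attached. The partner is `COC[CH:5]=[CH2:4]`, and its double bond also has two different ends. C4 is a bare methylene end, while C5 carries the methoxymethyl group. The oxygen of that group sits one carbon away from C5, so it is on neither reacting atom.

Each end of the chain can bond to either end of the double bond, which gives a fork. One way is `c1ccc([C:7]#[N+:6][S-:8])cc1.COC[CH:5]=[CH2:4]>>COC[C@H:5]1[C:7](c2ccccc2)=[N:6][S:8][CH2:4]1`. Here C7-C5 forms and S8-C4 forms; this is the substituted carbon at carbon path, and it leads to `COC[C@@H]1CSN=C1c1ccccc1`, where the carbon with the methoxymethyl group stands next to the carbon with the phenyl group. The other way is `c1ccc([C:7]#[N+:6][S-:8])cc1.COC[CH:5]=[CH2:4]>>COC[C@@H:5]1[S:8][N:6]=[C:7](c2ccccc2)[CH2:4]1`. Here C7-C4 forms and S8-C5 forms; this is the substituted carbon at sulfur path, and it leads to `COC[C@H]1CC(c2ccccc2)=NS1`, where the carbon with the methoxymethyl group stands next to sulfur. Each product has a five-membered ring of three carbons, one nitrogen and one sulfur. In each case two bonds form, the carbon-carbon double bond of the partner drops to a single bond, and the C7-N6 triple bond drops to a double bond.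

From the structures one would expect the outcome to rest on orbital size and on the room around each reacting atom. The forecaster reasoned that the occupied orbital of the three-atom chain would be largest on S8. It reasoned that the methoxymethyl group would enlarge the occupied orbital of the double bond at C5 and the empty orbital at C4, but it was probably mistaken about the occupied orbital, which such a group usually makes larger at C4. The forecaster judged that matching the large coefficients would pair S8 with C5 and C7 with C4, a mistake on its own premises, by which matching occupied with empty would pair S8 with C4 and C7 with C5. The forecaster argued that C7 would make a short bond and that a substituted carbon there would press the methoxymethyl group against the phenyl ring. The forecaster thought that S8 would form a long bond and would tolerate a substituent on its partner carbon. The forecaster expected that the substituted carbon at sulfur path would have the lower barrier.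

The setting, unless another is named: electronic energy, ωB97M-V/def2-TZVP//B3LYP-D3(BJ)/def2-SVP, the gas phase, with a barrier measured from the separated molecules. On the two barriers, the blind forecast that the substituted carbon at sulfur path would have the lower barrier does not hold: the barrier in electronic energy above the separated molecules at ωB97M-V/def2-TZVP//B3LYP-D3(BJ)/def2-SVP in the gas phase on the substituted carbon at carbon path, 9.2 kcal/mol, and that on the substituted carbon at sulfur path, 9.1 kcal/mol, are about the same.

Next come the two saddle points and the bonds being made there. By bond order is meant the Wiberg bond order in the IAO basis, at B3LYP-D3(BJ)/def2-SVP. Following C7 toward C5 and S8 toward C4, the calculation arrives at lengths of 2.24 Å for C7-C5 and 2.69 Å for S8-C4 at the transition state of the substituted carbon at carbon path, along with a synchronicity of 0.98 at the transition state of the substituted carbon at carbon path. Following C7 toward C4 and S8 toward C5, the optimised structure has lengths of 2.28 Å for C7-C4 and 2.78 Å for S8-C5 at the transition state of the substituted carbon at sulfur path, along with a synchronicity of 0.93 at the transition state of the substituted carbon at sulfur path.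

With both transition states in view, the barrier in electronic energy above the separated molecules at ωB97M-V/def2-TZVP//B3LYP-D3(BJ)/def2-SVP in the gas phase of the substituted carbon at sulfur path and that of the substituted carbon at carbon path lie 0.1 kcal/mol apart, which counts as about the same. The substituted carbon at sulfur path and the substituted carbon at carbon path lie too close to name a winner.

How far have the new bonds come at these two structures? The mean share of their change in bond order that the two forming bonds have made at the transition state of the substituted carbon at carbon path, 30%, and that at the transition state of the substituted carbon at sulfur path, 25%, are about the same. For the position along the way, the transition state is early in both paths.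

Both paths end in a ring with the same groups in different places. The reaction energy in electronic energy between the separate, relaxed molecules of the two sides at ωB97M-V/def2-TZVP//B3LYP-D3(BJ)/def2-SVP in the gas phase on the substituted carbon at sulfur path, -54.7 kcal/mol, is lower than that on the substituted carbon at carbon path, -53.4 kcal/mol. As a second reading of the two barriers, the barrier in electronic energy above the separated molecules at B3LYP-D3(BJ)/def2-SVP in the gas phase on the substituted carbon at carbon path, 4.4 kcal/mol, and that on the substituted carbon at sulfur path, 4.7 kcal/mol, are about the same.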